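`C[C:9]#[CH:4].C1CC([S:7][OH:5])C1>>C/[CH:9]=[CH:4]/[S@@:7](C1CCC1)=[O:5]`

`C[C:9]#[CH:4].C1CC1[S:7][OH:5]>>C/[CH:9]=[CH:4]/[S@:7](C1CC1)=[O:5]`

The two reactions shown share their class: either one, taken from left to right as drawn, is a syn addition of a sulfenic acid to an alkyne over five centres, giving the vinyl sulfoxide.

On the left-hand side of both reactions stands the same alkyne, whose triple bond joins C9, which bears the methyl group, to the terminal carbon C4. Beside it stands a sulfenic acid, with sulfur S7 bonded to O5 and O5 bonded to H5. The right-hand side of each reaction holds one molecule, the vinyl sulfoxide. It has two bonds that the left-hand side does not have: C9-H5 and C4-S7. The O5-H5 bond is gone. C9-C4 is drawn triple on the left-hand side and double on the right-hand side, and the sulfur-oxygen bond is drawn single on the left-hand side and double on the right-hand side. The one group that is changed is the ring on S7: a four-membered ring in the cyclobutyl member, a three-membered ring in the cyclopropyl member. On each side of both reactions this ring sits directly on S7, an atom whose bonds change.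

Either member's reaction energy is a difference between the separate, relaxed molecules of the two sides: right-hand side less left-hand side; which member has the lower, that is the more negative, reaction energy is said only for differences above 1.0 kcal/mol; the four reaction energies are electronic energies, computed for the gas phase; structures are not part of the comparison: reactants and products are those optimised at B3LYP-D3(BJ)/def2-SVP for both levels. The cyclobutyl member has a reaction energy of -26.4 kcal/mol at B3LYP-D3(BJ)/def2-SVP, the cyclopropyl member one of -26.3 kcal/mol; the two differ by 0.1 kcal/mol: too close to call. The cyclobutyl member's reaction energy at B3LYP-D3(BJ)/def2-TZVP amounts to -31.9 kcal/mol, the cyclopropyl member's to -30.7 kcal/mol; the difference comes to 1.2 kcal/mol, and the lower value belongs to the cyclobutyl member. Run the cyclopropyl member's reaction forwards and the cyclobutyl member's backwards, on paper: the energy of that exchange is the cyclopropyl member's reaction energy less the cyclobutyl member's. The shifts from B3LYP-D3(BJ)/def2-SVP to B3LYP-D3(BJ)/def2-TZVP are -5.5 kcal/mol (the cyclobutyl member) and -4.4 kcal/mol (the cyclopropyl member); the difference reads +0.1 kcal/mol at B3LYP-D3(BJ)/def2-SVP and +1.2 kcal/mol at B3LYP-D3(BJ)/def2-TZVP and so changes by 1.1 kcal/mol. Within the class (279 counted pairs from 200 reactions), this change of level shifts a reaction energy by 5.9 kcal/mol and the difference within a pair by 0.5 kcal/mol, median sizes; in eight pairs out of ten the difference changes by at most 1.2 kcal/mol; 191 pairs can be ranked at B3LYP-D3(BJ)/def2-SVP, and at B3LYP-D3(BJ)/def2-TZVP the ranking is unchanged in 155, reversed in none and lost, as too close, in 36; this pair is one of the pairs counted for the class. In the case of one more pair from this class, carry the difference at B3LYP-D3(BJ)/def2-SVP over unchanged; eight times out of ten the difference at B3LYP-D3(BJ)/def2-TZVP lies within 1.2 kcal/mol of that; in 155 of the 191 ranked pairs the lower member stays the same; one reaction energy alone shifts by 5.9 kcal/mol in the median, at least double the 0.5 kcal/mol of a difference; the accuracy of either level is not what these counts test. This pair: a change of 1.1 kcal/mol in the difference, within the 1.2 kcal/mol that covers eight pairs in ten; no ranking can be given at B3LYP-D3(BJ)/def2-SVP; at B3LYP-D3(BJ)/def2-TZVP the cyclobutyl member is the lower.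

How often such an estimate holds was counted on some computed cases of the class; for further cases it may hold less often.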